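`COC(=O)C[C:6](=[CH2:8])[CH-:9][N+:7]#[C:5]C>>COC(=O)C[C:6]1=[CH:9][N:7]=[C:5](C)[CH2:8]1`

`C[C:5]#[N+:7][CH-:9][C:6](Oc1ccccc1)=[CH2:8]>>C[C:5]1=[N:7][CH:9]=[C:6](Oc2ccccc2)[CH2:8]1`

Each of the two reactions drawn here, read from left to right, is a 1,5-electrocyclisation of a C-vinyl nitrile ylide.

Single change between the two structures: the group on C6. The (methoxycarbonyl)methyl member has a methylene there, linked onward to a methyl ester; the phenoxy member has an oxygen there, linked onward to a phenyl ring. Everything else is the same in both. Each reactant is an open chain, overall neutral, with formal charges on two neighbouring atoms: plus on N7, minus on C9. Reading along the chain: C8 is a terminal methylene, double-bonded to C6; C6 is bonded to C9, which carries one hydrogen; C9 is bonded to N7; N7 is triple-bonded to C5, and C5 carries a methyl group.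

One new bond forms, C5-C8, joining the two ends of the chain. No bond breaks. C6-C8 drops to a single bond, C9-C6 rises to a double bond, and C5-N7 drops from triple to double. The varied group stands on C6, which gets no new partner itself but is directly bonded to C8, one end of the new bond.

Each product is a neutral five-membered ring with one nitrogen, and the formal charges are gone. It keeps the varied group on its ring carbon.

The two barriers have one kind of zero: the reactant at its lowest located minimum; the energies in both media rest on the geometries optimised in the gas phase; the numbers compared are electronic energies at B3LYP-D3(BJ)/def2-SVP; no lower barrier is named where the two lie within 1.0 kcal/mol.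

In the gas phase, the (methoxycarbonyl)methyl member has a barrier of 15.1 kcal/mol and the phenoxy member one of 13.6 kcal/mol, a gap of 1.5 kcal/mol with the phenoxy member as the lower.

In a conductor-like polarizable continuum model of acetonitrile the barrier is 14.9 kcal/mol for the (methoxycarbonyl)methyl member and 13.3 kcal/mol for the phenoxy member; the gap is 1.6 kcal/mol, and the lower barrier is the phenoxy member's.

Going from the gas phase to the conductor-like model of acetonitrile, the barrier of the (methoxycarbonyl)methyl member moves by -0.2 kcal/mol, that of the phenoxy member by -0.3 kcal/mol; with its sign, as the phenoxy member's barrier less the (methoxycarbonyl)methyl member's, the gap reads -1.5 kcal/mol and then -1.6 kcal/mol: a move of 0.1 kcal/mol.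

Across 112 counted pairs of 98 reactions in this class, the sizes of the moves have these medians: 0.3 kcal/mol for a barrier, 0.3 kcal/mol for a gap; for eight of ten gaps the move is 0.5 kcal/mol or less; 57 of the pairs have a gap that is called in the gas phase: in the conductor-like model of acetonitrile the order is kept in 48 of these, turned round in none and too close to call in 9; this pair is among those counted.

If a further pair of this class is in question, the estimate of the gap in the conductor-like model of acetonitrile is the gap in the gas phase, to within 0.5 kcal/mol in eight cases of ten; the barriers themselves move no further in this class: 0.3 kcal/mol in the median against 0.3 kcal/mol; these numbers are on the change of medium alone, not on how true the continuum model is.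

Worked on this pair: a move of 0.1 kcal/mol, within the 0.5 kcal/mol that eight of ten keep; the phenoxy member has the lower barrier in the gas phase and in the conductor-like model of acetonitrile alike: the order holds.

How often such an estimate holds was counted on some computed cases of the class; for further cases it may hold less often.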